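An ester group and a substituted phenyl ring flank the reacting atoms of `CO[C:2](=[O:1])[CH-:4][N+:3]#[C:9]c1cccc(C(F)(F)F)c1>>CO[c:2]1[o:1][c:9](-c2cccc(C(F)(F)F)c2)[n:3][cH:4]1`. As drawn, from left to right, this step is a ring closure of a C-acyl nitrile ylide to an oxazole.

What does the left side hold? It holds one open-chain molecule, neutral overall, that carries two formal charges on neighbouring atoms. C4 bears one hydrogen and the formal negative charge. N3 bears the formal positive charge and is joined by a triple bond to C9.

What sits at the far ends of that chain? C9 carries the phenyl ring, and the trifluoromethyl group stands meta to that link. C2 belongs to the ester: it carries the methoxy group and a double bond to O1. O1 and C9 are the two ends of a chain of five atoms, and on the left they have no bond between them.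

What does the right side hold? It holds one molecule again, an oxazole, with no formal charge on any atom. Its core is a five-membered ring.

Which bonds differ between the two sides? C9-O1 is the one new bond, and it closes the ring. No bond is gone from the drawing. O1 now has two bonds, one to C2 and one to C9.

What becomes of the bonds along the chain? In the product drawn with alternating bonds, C2-O1 drops to a single bond. C4-C2 rises to a double bond. C9-N3 changes from a triple bond to a double bond.

The class is one in which one molecule becomes another; a single level serves throughout, B3LYP-D3(BJ)/def2-SVP in the gas phase, for geometries and harmonic frequencies too; each reaction energy is the difference between the reactant and the product, each at its lowest located minimum: what the product side has, less what the reactant side has. A correction of +1.9 kcal/mol leads from this step's reaction energy of -24.0 kcal/mol in electronic energy to -22.1 kcal/mol with zero-point energy. The correction is a change in zero-point energy, the energy that every vibration keeps even at absolute zero: no molecule is gained or lost here, so the correction reflects stiffer or softer vibrations, not more or fewer of them. Leaving the class aside and counting all 17,607 computed steps in which one molecule becomes another, none larger than 26 non-hydrogen atoms, the median correction is 0.0 kcal/mol, four in five from -0.9 kcal/mol to +1.9 kcal/mol; so the rule by the count of molecules reads, for a step of no known class: its electronic reaction energy unchanged, with 1.9 kcal/mol as the margin. Among 54 counted steps of this class the median correction is +2.2 kcal/mol; +1.8 kcal/mol to +2.5 kcal/mol holds four in five; this step's own correction lies inside that range. The class's rule gives a further step's reaction energy with zero-point energy as its electronic reaction energy plus 2.2 kcal/mol, and its margin is 0.4 kcal/mol (how far that range reaches from its median: at least four in five of the counted steps stay within that margin); neither margin says how accurate a reaction energy is at this level: each measures the spread of the correction. On this step the rule by the count of molecules adds nothing: -24.0 kcal/mol against -22.1 kcal/mol computed, 1.9 kcal/mol apart, inside the count's margin of 1.9 kcal/mol. The class's rule, worked likewise: -24.0 kcal/mol plus 2.2 kcal/mol gives -21.8 kcal/mol, and that lies 0.3 kcal/mol from the computed -22.1 kcal/mol, inside the class's margin of 0.4 kcal/mol; the nearer estimate is the class's.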